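The step is drawn as `CC(C)CS[C:8]([O:6][CH2:4][CH:5]=[CH2:3])=[S:9]>>CC(C)CS[C:8](=[O:6])[S:9][CH2:3][CH:5]=[CH2:4]`. In the reactant, a xanthate, C8 bears three groups: the doubly bonded sulfur S9, the singly bonded oxygen O6, and a second sulfur carrying an isobutyl group. O6 holds an allyl group at its methylene carbon C4; next to C4 stands C5, an alkene carbon with one hydrogen, and C3 is the terminal methylene end of the double bond. The step drawn here, read from left to right, is a concerted [3,3] rearrangement of an O-allylic thiono compound to the S-allylic thiolo compound. The changes at the two ends of the allyl unit are these: S9-C3 forms between the thione sulfur and the terminal alkene carbon, and O6-C4 breaks. Within the allyl unit, C5-C3 drops to a single bond and C4-C5 rises to a double bond. At the other end of the reacting atoms, S9-C8 drops to a single bond and C8-O6 rises to a double bond. The product `[CH2:4]=[CH:5][CH2:3][S:9][C:8](=[O:6])SCC(C)C` is a dithiocarbonate with a carbonyl group at C8 between two sulfur atoms, and its allyl group is attached to S9 through C3, with C4 as the new methylene end. Geometries from B3LYP-D3(BJ)/def2-SVP; on them electronic energies in the gas phase, barriers from the reactant at its lowest located minimum. The path computed for this step runs through the boat saddle point. Between B3LYP-D3(BJ)/def2-SVP and B3LYP-D3(BJ)/def2-TZVP this step's barrier moves by -1.5 kcal/mol: from 26.2 kcal/mol to 24.7 kcal/mol. In its class, 201 steps computed alike, the same change comes to -1.4 kcal/mol in the median and to between -2.1 kcal/mol and -0.8 kcal/mol in eight of ten: this step lies inside that span. For a next step of this class computed alike: add the class's median to the barrier at B3LYP-D3(BJ)/def2-SVP and allow for 0.7 kcal/mol: in eight of ten or more of these steps the sum lay that near the barrier at B3LYP-D3(BJ)/def2-TZVP. With nothing added this step's barriers at B3LYP-D3(BJ)/def2-SVP and at B3LYP-D3(BJ)/def2-TZVP lie 1.5 kcal/mol apart; the class's median added gives a sum of 24.8 kcal/mol, 0.1 kcal/mol away: within the allowance. This step does not belong to the 201 steps counted.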